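How does this chain get to the ring on the right, and how high is the climb: `C/[N:8]=[C:3](\C)[CH-:6][N+:5]#[C:4]C(F)(F)F>>C[n:8]1[c:3](C)[cH:6][n:5][c:4]1C(F)(F)F`?

Let us begin with the drawing. N8 carries a methyl group and is double-bonded to C3, which carries a second methyl group. C3 is joined to C6, the carbon drawn as the anion, with one hydrogen on it. C6 is joined to N5, the atom drawn as the cation. N5 is triple-bonded to C4, and the trifluoromethyl group stands on C4.

The step drawn here, read from left to right, is a ring closure of a C-imidoyl nitrile ylide to an imidazole.

For the numbers to come, charges are IAO charges and bond orders are Wiberg bond orders in the IAO basis, at B3LYP-D3(BJ)/def2-SVP.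

Now compare the two sides. The product is a five-membered ring. One bond is drawn as new: C4-N8. In the ring as drawn, C6-C3 rises to a double bond and C3-N8 drops to a single bond. C4-N5 is drawn as a triple bond on the left and lies inside the ring on the right.

That leaves some open questions. How far apart are C4 and N8 at the transition state? How far has their bond come by then? What has happened along the chain? Has charge shifted on either end of the new bond?

Take the distance. The optimised structure has C4-N8 measuring 2.76 Å at the transition state, against C4-N8 measuring 1.38 Å at the product end of the path. For the new bond, C4-N8 stands at 5% of its change in bond order at the transition state, with a bond order of 0.13 for C4-N8. Along the chain, the calculation finds a bond order of 1.07 for C6-C3, a bond order of 1.99 for C4-N5 and a bond order of 1.79 for C3-N8.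

Next, the charges. The calculation places -0.29 e on N8 at the reactant end of the path and -0.29 e on N8 at the transition state. Beside these stand -0.07 e on C4 at the reactant end of the path and -0.04 e on C4 at the transition state.

Where, then, does this point lie on the path? The transition state is early.

That brings us to the energies. Barriers are counted from the minimum at the reactant end of the path; unless something else is named they are given in electronic energy, in the gas phase, at M06-2X/def2-TZVP//B3LYP-D3(BJ)/def2-SVP. For the climb, the calculation gives a barrier in electronic energy above the minimum at the reactant end of the path at M06-2X/def2-TZVP//B3LYP-D3(BJ)/def2-SVP in the gas phase that comes to 2.1 kcal/mol. The step ends with a reaction energy in electronic energy between the minima at the two ends of the path at M06-2X/def2-TZVP//B3LYP-D3(BJ)/def2-SVP in the gas phase that comes to -69.8 kcal/mol.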